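`CC(C(C)C)=[C:1]=[O:2].C[C:9](F)=[C:4]=O`

C9-C1 forms and C4-O2 forms, while C9-C4 drops to a single bond and C1-O2 drops to a single bond; the whole reaction is `CC(C(C)C)=[C:1]=[O:2].C[C:9](F)=[C:4]=O>>C/C(C(C)C)=[C:1]1/[O:2][C:4](=O)[C@:9]1(C)F`. Both reactants are ketenes, and no atom is lost, so the product holds every atom of the two molecules. One reactant is `CC(=C=O)C(C)C`, with labels `CC(C(C)C)=[C:1]=[O:2]`. Its central carbon, C1, is doubly bonded to O2 on one side and to an unlabelled terminal carbon on the other. That terminal carbon carries a methyl group and an isopropyl group, so both groups stand next to C1 and neither stands on a labelled atom. The other reactant is `CC(F)=C=O`, with labels `C[C:9](F)=[C:4]=O`. Its central carbon, C4, is doubly bonded to an unlabelled oxygen and to the terminal carbon C9. A methyl group and a fluorine atom both stand directly on C9.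

The product is `C/C(=C1/OC(=O)[C@]1(C)F)C(C)C`, with labels `C/C(C(C)C)=[C:1]1/[O:2][C:4](=O)[C@:9]1(C)F`. It contains a four-membered ring of three carbons and one oxygen. Going round that ring, C1 is bonded to O2, O2 to C4, C4 to C9, and C9 back to C1. C4 carries the unlabelled oxygen as a carbonyl group outside the ring, and with O2 it makes up a cyclic ester. C1 keeps its double bond to the unlabelled carbon, which now stands outside the ring and still bears the methyl and isopropyl groups. C9 is a saturated ring carbon with four different neighbours: C1, C4, the methyl group and the fluorine atom. It is the one stereocentre drawn in the product. O2 is now a ring oxygen, with single bonds to C1 and C4.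

37 reactions that we have computed ourselves make up a card of this reaction's class: each, as drawn, a [2+2] cycloaddition of two ketenes to a 4-alkylidene beta-lactone (the diketene type), each with a path that joins its two ends; all of them pair two disubstituted ketenes. At ωB97M-V/def2-TZVP//B3LYP-D3(BJ)/def2-SVP in the gas phase, all energies are electronic; a barrier counts from the separated molecules. From 12.7 kcal/mol to 23.3 kcal/mol run the middle eight tenths of the card's barriers; the median of all is 16.9 kcal/mol. As an estimate for a member left out, the median of the others has a mean absolute error of 3.6 kcal/mol; for 38% of the members it lies within two kcal/mol. The card's estimate for this reaction, made without it, comes to 16.8 kcal/mol. The calculation gives a barrier of 16.9 kcal/mol. This barrier lies inside the span in which eight of ten of the card's barriers lie. At 0.1 kcal/mol too low, the estimate's miss is smaller than the card's mean error of 3.6 kcal/mol. At the saddle point, for C9-C1 the card's middle eight tenths run from 1.76 Å to 2.11 Å, the card's estimate is 1.99 Å, the calculated length 2.04 Å; for C4-O2 the card's middle eight tenths run from 2.18 Å to 2.48 Å, the card's estimate is 2.36 Å, the calculated length 2.24 Å. The saddle point is early, judged by how far the bond changes have come.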